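`[H]/N=C(\C#N)[C@@H:8]1[C-:3](C)[N@@H+:7]1C`

Student: In this ring opening, which bonds change, and where along the path does the barrier sit?

Let us begin with the bonds, by their atom labels. N7-C8 breaks. That is the one bond which the drawings show as lost. C3-C8 rises to a double bond. The third side of the ring, between N7 and C3, is drawn single on both sides of the arrow, and I leave it there.

Now the structures themselves. The reactant is `[H]/N=C(\C#N)[C@@H:8]1[C-:3](C)[N@@H+:7]1C`. It holds a ring of three atoms: C8, C3 and N7. C3 carries a methyl group and a formal negative charge. N7 carries a methyl group, a hydrogen and a formal positive charge. C8 carries a hydrogen and the imine carbon, which in turn bears the cyano group. The product is `[H]/N=C(C#N)/[CH:8]=[C:3](\C)[NH:7]C`. The ring is gone, both formal charges are gone, and what remains is an open chain in which N7 is an amine nitrogen attached to C3 alone.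

That leaves us with things the drawings cannot tell. How high is the climb? Where on the path does the transition state lie? How far has the ring bond come apart at a given point? To answer these we walk the path from the reactant end, and we need two conventions. For energies: unless something else is named, an energy here is an electronic energy at B3LYP-D3(BJ)/def2-SVP in the gas phase, and a barrier is counted from the minimum at the reactant end of the path. For bonding: the bond orders are of Wiberg's kind, in the IAO basis.

At the saddle point the reacting atoms form a ring of three atoms, the same C8, C3 and N7. The thing to watch all the way is the distance between N7 and C8, and the bond order that goes with it.

Take a point close to the start of the stretch and look at that ring bond. In the calculation, 3% into the stretch of the path in which the bonds change, the electronic energy at B3LYP-D3(BJ)/def2-SVP in the gas phase stands at 4.0 kcal/mol above the minimum at the reactant end of the path; N7-C8 is 1.54 Å long (bond order 0.84).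

Where, then, is the top? According to the computed path, the transition state comes at 35% of the stretch of the path in which the bonds change. As for how this place is to be judged, judged by how far the bond changes have come, the transition state is early.

Next, go past the top and look again at the same two atoms and at the energy. There, 48% into the stretch of the path in which the bonds change, the electronic energy at B3LYP-D3(BJ)/def2-SVP in the gas phase stands at 7.6 kcal/mol above the minimum at the reactant end of the path; N7-C8 is 1.88 Å long (bond order 0.43).

Does anything interrupt the journey, an intermediate or a second hump? On that matter, the path has a single stage.

Finally the height you asked about. Along the path we have just walked, the calculation gives a barrier in electronic energy above the minimum at the reactant end of the path at B3LYP-D3(BJ)/def2-SVP in the gas phase that comes to 10.2 kcal/mol. On the same geometries, the second level of theory yields a barrier in electronic energy above the minimum at the reactant end of the path at ωB97M-V/def2-TZVP//B3LYP-D3(BJ)/def2-SVP in the gas phase that comes to 15.4 kcal/mol.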